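`C[C:9](O)([NH2:3])[CH2:2]C[C:1](O)=[O:7]`

To sort out which of C2-C1, O7-H3, C9-C2 and N3-H3 get made and which get broken, start from the drawing: `C[C:9](O)([NH2:3])[CH2:2]C[C:1](O)=[O:7]>>[H]/[N:3]=[C:9](/C)O.O[C:1]1([OH:7])C[CH2:2]1`. The class of this step gathers steps that start from one molecule, drawn from a public data set and recomputed at one level, in each of which, as here, a carbon-carbon bond forms, a hydrogen-oxygen bond forms, a carbon-carbon bond breaks, a hydrogen-nitrogen bond breaks, a carbon-nitrogen single bond becomes a double bond and a carbon-oxygen double bond becomes a single bond. Membership goes by the changing bonds and by which of them share an atom, not by what else the molecule bears; the largest member has 10 non-hydrogen atoms.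

The starting molecule is one open chain with a carboxylic acid at one end. C1 is the acid carbon, with its hydroxyl group and the double-bonded O7. Two methylene groups, the second of them C2, link C1 to C9. Besides C2, C9 bears a methyl group, a hydroxyl group and the amino nitrogen N3, which carries H3 and one further hydrogen.

C9-C2 breaks, and this cuts the chain in two. C2-C1 forms. H3 changes partner: N3-H3 breaks and O7-H3 forms. C9-N3 rises to a double bond, and C1-O7 drops to a single bond. At the saddle point the reacting atoms C9, N3, H3, O7, C1 and C2 form a ring of six atoms.

Two molecules come out. One holds a new three-membered ring of C1, C2 and the methylene between them, with C1 now bearing two hydroxyl groups, O7-H3 being one of them. In the other, C9 carries the methyl group, its hydroxyl group and the double bond to N3, and N3 has one hydrogen.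

In this class one molecule passes through the saddle point; level, geometries and harmonic frequencies: B3LYP-D3(BJ)/def2-SVP, gas phase; both barriers count from the minimum at the reactant end of the path. The zero-point energy is the vibrational energy left at absolute zero; the saddle point's share less the starting point's is added to the electronic barrier. -3.7 kcal/mol: that is the correction of this step, whose barrier is 74.5 kcal/mol in electronic energy and 70.8 kcal/mol with zero-point energy. Four in five of 53 counted steps of the class show a correction from -4.6 kcal/mol to -1.9 kcal/mol, median -3.3 kcal/mol; this step's correction lies inside that range. For a further step of the class: its electronic barrier less 3.3 kcal/mol, margin 1.4 kcal/mol: enough in at least four of five counted steps. Checked on this step itself: 71.2 kcal/mol from the rule, 70.8 kcal/mol from the calculation, a distance of 0.4 kcal/mol, inside the margin.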